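Our eye goes first to the bond that forms and the bond that breaks, and we put the whole step on the board: `[Pd+:5]([c:2]1n[nH]c(c1)C(=O)N(CC1CCC1)Cc1c(F)cc(cc1)O)(<-[OH:4][B-:1]1([c:3]2ccc(cc2)F)OCCO1)<-[P:6](c1ccccc1)(C)C>>[Pd:5](<-[P:6](c1ccccc1)(C)C)([c:2]1cc(C(N(CC2CCC2)Cc2c(F)cc(O)cc2)=O)[nH]n1)(<-[OH:4][B:1]1OCCO1)[c:3]1ccc(cc1)F`. What happens here is the transmetalation of an aryl boronate to palladium. The bond Pd5-C3 is completed, and C3-B1 is lost. The energies and coordinates were taken from OrbMol v2, which is a neural network potential.

Now we read the drawing atom by atom. On Pd5 we find a pyrazole ring held through C2, and that ring carries an amide whose nitrogen bears a cyclobutylmethyl group and a benzyl group with fluorine and hydroxyl on its ring. Pd5 carries dimethylphenylphosphine through P6. O4 gives its electrons to Pd5 and also sits on B1, as a hydroxyl oxygen. B1 holds a ring of oxygens closed by an ethylene bridge, and it holds the fluorophenyl group through C3. That fluorophenyl group is the traveller, going from B1 to Pd5.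

The drawing leaves us some questions. How far is C3 from Pd5 before anything happens, and how much of its tie to B1 survives at the top? C3 already touches Pd5 at the start, though the drawing shows no bond between the two. Pd5-C3 moves from 2.36 Å through 2.16 Å at the top to 2.04 Å. At the outset C3-B1 is 1.64 Å, at the top 1.98 Å.

What stands opposite what as the group arrives? At the top C3 stands opposite P6, and O4 opposite C2. The angle C2-Pd5-O4 reads 175° at the top, against 177° at the outset and 175° at the finish.

What happens around B1 as the group departs? The sum of the three oxygen-boron-oxygen angles at B1 moves from 325° through 340° at the top to 360°. B1-O4 moves from 1.55 Å through 1.46 Å at the top to 1.38 Å.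

Do the bonds that stay on palladium hold still? Pd5-C2 is 1.97 Å at the outset, 1.98 Å at the top and 1.97 Å at the finish. Pd5-P6 is 2.23 Å at the outset, 2.28 Å at the top and 2.35 Å at the finish.

We turn to the energies. Gas-phase electronic energy is meant, counted from the starting minimum, save where noted. The climb to the top costs a 12.5 kcal/mol barrier in electronic energy. The path was followed from one starting conformer. Beside that figure we write a barrier of 12.2 kcal/mol in free energy at 298 K, Grimme's treatment of low modes. The potential mimics ωB97M-V/def2-TZVPD. The step ends 1.4 kcal/mol below its start in electronic energy. The board also carries a return barrier of 13.9 kcal/mol in electronic energy. In free energy at 298 K the end lies at -1.7 kcal/mol against the start. This is a single step of the cycle, from a complex treated as already formed.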